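You have one bond to make and one to break in `C[C:2](=[O:8])/[CH:9]=[CH:7]\[O:5][SiH2:4]c1ccc(C#N)cc1>>C/[C:2]([O:8][SiH2:4]c1ccc(C#N)cc1)=[CH:9]/[CH:7]=[O:5]`: O8-Si4 forms and O5-Si4 breaks. As drawn, from left to right, this step is a 1,5-shift of a silyl group between the two oxygens of a silyl enol ether of a 1,3-dicarbonyl compound. What is the starting molecule? Read it from the methyl end. The methyl group sits on C2, and C2 is the carbonyl carbon of a ketone, with O8 as its oxygen. C2 is joined to C9, and C9 carries one hydrogen. A double bond links C9 to C7, which carries one hydrogen as well and bears O5. O5 is bonded to Si4, which bears two hydrogens and a benzene ring; the ring has a cyano group para to silicon. As drawn, C2 and O5 stand cis across that double bond. What does the product look like? O8 links C2 to Si4, and O5 is the carbonyl oxygen of an aldehyde at C7. And the bonds in between? C2-C9 rises to a double bond, and C7-O5 rises to a double bond. O8-C2 drops to a single bond, and C9-C7 drops to a single bond. In the product as drawn, O8 and C7 stand cis across the new double bond between C2 and C9. The zero of every barrier is the reactant at its lowest located minimum; the barriers told here are electronic energies, all at B3LYP-D3(BJ)/def2-SVP; every structure stays as optimised in the gas phase; a solvent model changes the energy alone. For this step a barrier of 2.7 kcal/mol in a conductor-like polarizable continuum model of acetonitrile stands beside one of 2.5 kcal/mol in the SMD (solvation model based on density) continuum model of acetonitrile, a shift of -0.2 kcal/mol with the change of model. In the class as counted, 171 steps, the median of the shifts is -0.2 kcal/mol, and -0.3 kcal/mol to -0.2 kcal/mol is the span of eight in ten; this step, itself counted, lies at the upper edge of that span. With a further step of the class in view, the estimate of the barrier in the SMD model of acetonitrile is the value in the conductor-like model of acetonitrile less 0.2 kcal/mol, in most cases within 0.1 kcal/mol, the span's greatest distance from the median; what the margin covers is the shift's spread among the counted steps, not a model's error. For the step at hand, 2.7 kcal/mol less 0.2 kcal/mol gives 2.5 kcal/mol, the very value computed in the SMD model of acetonitrile, to the tenth; the barrier in the conductor-like model of acetonitrile, left as it is, lies 0.2 kcal/mol from the value computed in the SMD model of acetonitrile.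

How often such an estimate holds was counted on some computed cases of the class; for further cases it may hold less often.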